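`C/[N+:1]([CH2-:8])=[CH:3]/c1ccc(F)cc1.C[CH:9]=[CH2:6]`

The ring in which the bonds change takes in five atoms, N1, C3, C9, C6 and C8, and the step that builds it is drawn as `C/[N+:1]([CH2-:8])=[CH:3]/c1ccc(F)cc1.C[CH:9]=[CH2:6]>>C[N:1]1[CH2:8][CH2:6][C@@H:9](C)[C@@H:3]1c1ccc(F)cc1`. The step drawn here, read from left to right, is a 1,3-dipolar cycloaddition of an azomethine ylide to an alkene.

The ylide `[CH2-:8]/[N+:1](C)=[CH:3]\c1ccc(F)cc1` carries a positive formal charge on N1 and a negative formal charge on the methylene carbon C8. N1 also bears a methyl group and is joined to C3 by a double bond. C3 holds a para-fluorophenyl group and one hydrogen. The alkene is propene, `[CH2:6]=[CH:9]C`: its double bond joins C9, which bears a methyl group, to the terminal methylene carbon C6. The product side holds one neutral molecule, `C[C@@H:9]1[CH2:6][CH2:8][N:1](C)[C@H:3]1c1ccc(F)cc1`, a saturated five-membered ring containing nitrogen. Two bonds form. The new bond C3-C9 joins the carbon bearing the para-fluorophenyl group to the carbon bearing the methyl group, and the new bond C8-C6 joins the two methylene carbons. C3-N1 drops to a single bond, and C9-C6 drops to a single bond. The product drawing has no formal charge on N1 or C8. C3 and C9 are stereocentres in the product, each drawn with a defined configuration. The methyl group on C9 is the reference group for the transition state, which is endo.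

The geometries, the harmonic frequencies and the energies all come from one level, B3LYP-D3(BJ)/def2-SVP in the gas phase; in this class two molecules become one; both reaction energies are taken between the separate, relaxed molecules of the two sides, the reactant side's energy being taken off the product side's; free energies are for ideal gases at 298.15 K, each species at 1 atm. The electronic reaction energy of this step, -65.4 kcal/mol, becomes -46.7 kcal/mol in free energy: the correction amounts to +18.7 kcal/mol. Two molecules end as one, so free motion has turned into vibration: the entropy term alone comes to +14.7 kcal/mol; the remaining +4.0 kcal/mol of the correction comes from zero-point energy and thermal enthalpy. Across all classes, over 22,021 computed steps in which two molecules become one (none larger than 28 non-hydrogen atoms), the corrections have their median at +18.1 kcal/mol; +16.1 kcal/mol to +19.7 kcal/mol holds four in five; without a class to go by, the estimate is the electronic reaction energy plus 18.1 kcal/mol, give or take 2.0 kcal/mol. The margin is too narrow for some kinds of joining, though, whose correction is only about 15 kcal/mol. In this class by itself 449 steps are counted: a median correction of +18.7 kcal/mol, with four in five from +17.6 kcal/mol to +19.7 kcal/mol; the step told here stands inside that range. The reaction energy in free energy of a further step of this class is estimated by its electronic reaction energy plus 18.7 kcal/mol, the margin being 1.1 kcal/mol, that range's farthest reach from its median; the margins told here describe the correction's spread, not the reaction energy's accuracy. Worked on this step, the rule by the count of molecules gives -47.3 kcal/mol; computed: -46.7 kcal/mol; 0.6 kcal/mol apart, inside the count's margin of 2.0 kcal/mol. With the class's median, -65.4 kcal/mol plus 18.7 kcal/mol, the estimate for this step, -46.7 kcal/mol, meets the computed value to the tenth; the nearer estimate is the class's.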